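`CN(C)C(=O)[CH:9]=[N+:7]=[N-:5].CCO[C:1]#[CH:6]>>CCO[C:1]1=[CH:6][C@@H:9](C(=O)N(C)C)[N:7]=[N:5]1`

`[CH2:9]=[N+:7]=[N-:5].CCO[C:1]#[CH:6]>>CCO[C:1]1=[CH:6][CH2:9][N:7]=[N:5]1`

The pair shown is made of two reactions of a single class: from left to right as drawn, a 1,3-dipolar cycloaddition of a diazo compound to an alkyne each time.

The single change between the two reactions is the group on C9: the dimethylcarbamoyl member carries a dimethylcarbamoyl group there, the hydrogen member a hydrogen atom. The left-hand side of each reaction holds two separate molecules, a diazo compound and ethoxyacetylene. In the diazo compound, C9 is joined by a double bond to N7, and N7 by a double bond to the terminal N5; N7 bears a positive formal charge and N5 a negative one. In ethoxyacetylene, C1 bears the ethoxy group, and a triple bond joins C1 to C6. The right-hand side of each reaction is one molecule with a five-membered ring of C1, C6, C9, N7 and N5, and neither formal charge remains. C9-C6 and N5-C1 are new bonds on the right-hand side. C9-N7 drops to a single bond, and the triple bond C6-C1 is a double bond on the right-hand side. Every pair of atoms bonded on the left-hand side remains bonded on the right-hand side. The changed group stands directly on C9, an atom whose bonds change, on both sides: in the diazo compound and in the ring.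

Both reaction energies are defined alike: the difference between the separate, relaxed molecules of the two sides, with the left-hand side subtracted; only the level changes; the reaction energies stay electronic and in the gas phase; the structures of reactants and products were optimised once, at B3LYP-D3(BJ)/def2-SVP, and both levels use them; reaction energies are ranked with their signs, the more negative being the lower, and not ranked at 1.0 kcal/mol or less apart. At M06-2X/def2-TZVP, -53.2 kcal/mol is computed as the reaction energy of the dimethylcarbamoyl member, -61.1 kcal/mol as that of the hydrogen member; the difference comes to 7.9 kcal/mol, and the lower value belongs to the hydrogen member. The dimethylcarbamoyl member's reaction energy at ωB97M-V/def2-TZVP amounts to -58.8 kcal/mol, the hydrogen member's to -66.0 kcal/mol: the hydrogen member is lower in reaction energy by 7.2 kcal/mol. The difference, the hydrogen member's reaction energy less the dimethylcarbamoyl member's, is itself a reaction energy: that of a formal exchange, the hydrogen member's reaction run forwards and the dimethylcarbamoyl member's run backwards. As the level changes, the dimethylcarbamoyl member's reaction energy shifts by -5.6 kcal/mol, the hydrogen member's by -4.9 kcal/mol; that takes the difference from -7.9 kcal/mol to -7.2 kcal/mol: a change of 0.7 kcal/mol. From 315 reactions of this class 329 pairs were formed and counted: by size, reaction energies shift by 5.1 kcal/mol in the median and differences change by 0.4 kcal/mol; eight in ten differences change by no more than 0.7 kcal/mol; a lower member is named at M06-2X/def2-TZVP in 261 pairs; at ωB97M-V/def2-TZVP that member stays lower in 254, gives way in none, and the call is too close in 7; this pair is part of that count. If a further pair from the class is to be judged, take the difference as it stands at M06-2X/def2-TZVP and use that value at ωB97M-V/def2-TZVP: eight pairs out of ten stay within 0.7 kcal/mol; in 254 of the 261 ranked pairs the lower member stays the same; for a single reaction energy the median shift is 5.1 kcal/mol, two times the difference's 0.4 kcal/mol or more; what is measured is the change of level, not the error of either level. The rule, applied to this pair, misses by 0.7 kcal/mol, within the 0.7 kcal/mol allowed; the ranking is the same both times: the hydrogen member lies lower at M06-2X/def2-TZVP and at ωB97M-V/def2-TZVP.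

How often such an estimate holds was counted on some computed cases of the class; for further cases it may hold less often.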